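What can be read off the drawings before any number is asked for? In both reactants, `C/[C:6](=[N:1]\O)[O:9][CH2:3]C` and `[H]/[N:1]=[C:6](\C)[O:9][CH2:3]C`, the carbon C6 carries a methyl group, a double bond to N1 and a single bond to O9, and O9 holds the ethyl group through C3. In the products, `C[C:6]([N:1](O)[CH2:3]C)=[O:9]` and `C[C:6]([NH:1][CH2:3]C)=[O:9]`, the ethyl group sits on nitrogen. C3-N1 forms and C3-O9 breaks. C6-O9 rises to a double bond and C6-N1 drops to a single bond. The reacting atoms N1, C6, O9 and C3 make a ring of four atoms at the transition state. The one thing that differs is the group on N1, a hydroxy group in one member and a hydrogen in the other. It sits directly on an atom that receives a new bond.

What would one make of that without a calculation? The forecaster reasoned that an oxygen on nitrogen would draw electron density away from it, and that the nitrogen lone pair would then be a poorer donor toward the arriving carbon. It also expected the hydroxy group to take up room beside the site where the ethyl carbon would have to arrive. The forecaster thought that the hydroxy product would be stabilised less by donation from nitrogen into the carbonyl group, and that its transition state would inherit less of that help. The forecaster argued that the lone pairs of the neighbouring oxygen might make nitrogen a better nucleophile, but it judged that this effect would weigh less. It therefore expected the hydrogen member to have the lower barrier, by a moderate gap.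

A word on what an energy means here: unless something else is named, an energy here is an electronic energy at B3LYP-D3/TZVP in the gas phase, and a barrier is counted from the reactant as the data set optimised it on its own. The energies are the RGD1 data set's own, at B3LYP-D3/TZVP; the set assigned each saddle point to its reaction with a trained classifier and reports no path followed from any of them at a DFT level; bond orders and charges are ours, at B3LYP-D3(BJ)/def2-SVP on the data set's geometries. On which member lies where, the blind forecast that the hydrogen member would have the lower barrier holds: the barrier in electronic energy at B3LYP-D3/TZVP in the gas phase (above the reactant as the data set optimised it on its own) for the hydroxy member, 51.1 kcal/mol, is higher than that for the hydrogen member, 48.9 kcal/mol. As to the size of the difference: the blind forecast of 3.0 kcal/mol for the gap by which the hydrogen member would lie below the other, both barriers taken in electronic energy at B3LYP-D3/TZVP in the gas phase (above the reactant as the data set optimised it on its own), came out 0.8 kcal/mol too large, which counts as a hit. Said from one member to the other, the barrier in electronic energy at B3LYP-D3/TZVP in the gas phase (above the reactant as the data set optimised it on its own) of the hydroxy member lies 2.2 kcal/mol above that of the hydrogen member.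

What has to be known about the two saddle points? A convention comes before anything else: the bond orders are of Wiberg's kind, in the IAO basis and the charges are IAO charges, at B3LYP-D3(BJ)/def2-SVP on the data set's geometries. The varied group stands on N1. The bond to ask about is C3-N1, set against C3-O9. At the transition state of the hydroxy member, C3-N1 is less advanced than C3-O9, and at the transition state of the hydrogen member, C3-N1 is less advanced than C3-O9. On the position of the saddle point, the transition state is central in both members. What charge sits on the substituted atom? In the calculation, the charge on N1 at the transition state of the hydrogen member, -0.52 e, is more negative than that at the transition state of the hydroxy member, -0.22 e. The migrating carbon can be asked the same: the calculation finds C3 with a charge of -0.06 e at the transition state of the hydroxy member and C3 with a charge of -0.04 e at the transition state of the hydrogen member. For the remaining descriptors, the two members are about the same in the mean share of their change in bond order that the two forming and breaking bonds have made, the charge on O9 and the synchronicity, all at the transition state. Where does each step come out in energy? Between the two sides, the reaction energy in electronic energy at B3LYP-D3/TZVP in the gas phase (between the molecules of the two sides, each as the data set optimised it on its own) for the hydroxy member, -13.3 kcal/mol, is higher than that for the hydrogen member, -19.8 kcal/mol.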